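`C[N+:3]([B-:6](F)(F)[CH2:5][C:9](c1ccc(C#N)cc1)=[CH2:2])=[CH2:8]`

Six atoms make up the ring in which the bonds change: C8, N3, B6, C5, C9 and C2. Read in that order they form a chain in the reactant, and the one gap in the ring lies between C2 and C8. The reaction as drawn is `C[N+:3]([B-:6](F)(F)[CH2:5][C:9](c1ccc(C#N)cc1)=[CH2:2])=[CH2:8]>>C[N:3]([B:6](F)F)[CH2:8][CH2:2][C:9](c1ccc(C#N)cc1)=[CH2:5]`. As drawn, from left to right, this step is a transfer of the allyl group from boron to the imine carbon within the adduct of an allylborane with an imine, over a ring of six, giving an aminoborane.

In the reactant, C8 is a methylene end doubly bonded to N3, and N3 also carries a methyl group, B6 and a positive formal charge. B6 carries two fluorines, C5 and a negative formal charge. C5 is a methylene group joined to C9, and C9 bears the para-cyanophenyl ring and a double bond to the methylene end C2. The allyl unit is thus C5, C9 and C2: it is bound to B6 through C5 in the reactant and to C8 through C2 in the product.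

The drawing fixes the changes. The new bond C2-C8 forms, and C5-B6 breaks. C9-C5 rises to a double bond, C2-C9 drops to a single bond, and N3-C8 drops to a single bond. The product carries no formal charges: N3 is bonded to the methyl group, B6 and C8, and B6 keeps its two fluorines.

Here the level is B3LYP-D3(BJ)/def2-SVP in the gas phase, energies are told in electronic energy and a barrier is measured from the minimum at the reactant end of the path, save where something else is named. By bond order is meant the Wiberg bond order in the IAO basis. The atoms to look at are C2 and C8, unbonded in the reactant, and C5 and B6, bonded there. In the calculation, the point at 2% of the stretch of the path in which the bonds change has an electronic energy at B3LYP-D3(BJ)/def2-SVP in the gas phase of 4.5 kcal/mol above the minimum at the reactant end of the path, with 2.80 Å for C2-C8 (bond order 0.05), 1.67 Å for C5-B6 (0.82).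

Where does the transition state lie? The transition state comes at 47% of the stretch of the path in which the bonds change. How high does it stand? The calculation gives a 13.0 kcal/mol barrier in electronic energy above the minimum at the reactant end of the path at B3LYP-D3(BJ)/def2-SVP in the gas phase. Beside it stands a 17.3 kcal/mol barrier in electronic energy above the minimum at the reactant end of the path at ωB97M-V/def2-TZVP//B3LYP-D3(BJ)/def2-SVP in the gas phase. The six reacting atoms form a boat at this saddle point, lying roughly as in the boat form of cyclohexane.

How far have the two bonds changed at the transition state? At the transition state the two forming and breaking bonds stand, on average, at 41% of their change in bond order; under 40% counts as early and over 60% as late, so it is central; the per cent of the stretch measures something else, the place on the way. Along the path the bonds change in one stage.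

At C2-C8 and C5-B6 once more, the point at 100% of the stretch of the path in which the bonds change has an electronic energy at B3LYP-D3(BJ)/def2-SVP in the gas phase of 13.2 kcal/mol below the minimum at the reactant end of the path, with 1.58 Å for C2-C8 (bond order 0.95), 2.53 Å for C5-B6 (0.06). From the point at 100% of that stretch the energy has 9.0 kcal/mol yet to fall to the minimum at the product end of the path. The step has a reaction energy of -22.2 kcal/mol in electronic energy between the minima at the two ends of the path at B3LYP-D3(BJ)/def2-SVP in the gas phase.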